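How close can a forecast from the structures alone come to the barrier and the transition state of this step? Start with what the forecaster could see. It had the structures, the bonds that change, the level and the medium, and it had no number of the calculation. The step as drawn is `COC(=O)C[C:7](=[CH2:5])[CH2:9][O:8][C:2](C(F)(F)F)=[NH:6]>>COC(=O)C[C:7]([CH2:5][NH:6][C:2](C(F)(F)F)=[O:8])=[CH2:9]`. As drawn, from left to right, this step is a [3,3]-sigmatropic rearrangement of an allylic imidate to an amide (the Overman type).

Read the labels with me, slowly. C7 carries three carbons: the methylene end C5, joined to it by the double bond, the methylene C9, and the methylene that leads to the ester group. C9 holds O8, and O8 holds C2, which bears the trifluoromethyl group and a double bond to N6. The atoms N6, C2, O8, C9, C7 and C5 thus make a chain of six, and its two ends, N6 and C5, can reach each other. As drawn, N6-C5 forms and O8-C9 breaks. C2-O8 rises to a double bond and N6-C2 drops to a single bond. In the same step C9-C7 rises to a double bond and C7-C5 drops to a single bond.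

Now the forecaster's reasoning. The forecaster argued that a strong carbon-oxygen bond would have to break with no help from charge stabilisation. The forecaster thought the trifluoromethyl group on C2 would make that bond more willing to cleave. It reasoned from these two points to a single figure for the barrier. The forecaster guessed a length for each of the two bonds at the transition state. The forecaster reasoned that both bonds would be stretched by a similar fraction, and it concluded that the transition state would be central.

Now to the calculation. The saddle point has a single imaginary frequency of 410i cm-1, and its six reacting atoms form a ring shaped as a chair. Of the stretching of the two forming and breaking bonds in the imaginary mode, N6-C5 makes up 52%.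

Take the forming bond, where the optimised structure has an N6-C5 distance of 2.19 Å at the transition state. The forecast of 2.15 Å for N6-C5 turned out 0.04 Å too short, which counts as a hit. The breaking bond runs from an O8-C9 distance of 1.44 Å at the reactant end of the path to an O8-C9 distance of 2.01 Å at the transition state. The forecast of 2.00 Å for O8-C9 turned out 0.01 Å too short, which counts as a hit.

One convention before we talk about the climb: energies are given in free energy (harmonic, 1 M) at ωB97M-V/def2-TZVP//B3LYP-D3(BJ)/def2-SVP in the gas phase and a barrier is counted from the reactant at its lowest located minimum, unless something else is named. The calculation gives a 34.8 kcal/mol barrier above the reactant at its lowest located minimum, in free energy (harmonic, 1 M) at ωB97M-V/def2-TZVP//B3LYP-D3(BJ)/def2-SVP in the gas phase. The blind forecast of 27.0 kcal/mol for the barrier in free energy (harmonic, 1 M) above the reactant at its lowest located minimum at ωB97M-V/def2-TZVP//B3LYP-D3(BJ)/def2-SVP in the gas phase turned out 7.8 kcal/mol too low. The path ends at the amide `C=C(CNC(=O)C(F)(F)F)CC(=O)OC`, with a reaction energy that comes to -18.8 kcal/mol between the reactant and the product, each at its lowest located minimum, in free energy (harmonic, 1 M) at ωB97M-V/def2-TZVP//B3LYP-D3(BJ)/def2-SVP in the gas phase.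

What remains is the look of the transition state, and for that you need one more definition: by bond order is meant the Wiberg bond order in the IAO basis, by charge the IAO charge, at B3LYP-D3(BJ)/def2-SVP. The two bonds drawn as forming and breaking stand at an N6-C5 bond order of 0.31 at the transition state and an O8-C9 bond order of 0.36. On the side of C2 the structure has a C2-O8 bond order of 1.40 and an N6-C2 bond order of 1.54. On the side of C7 it has a C9-C7 bond order of 1.39 and a C7-C5 bond order of 1.49.

As for the ground covered, N6-C5 has covered 32% of the way to its product bond order, and O8-C9 has covered 61% of the way to its product bond order. Along the path O8-C9 changes before N6-C5, and along the path the bonds change in one stage. The step has a synchronicity of 0.69 at the transition state. Where does that leave the saddle point on the path? The two forming and breaking bonds have made 47% of their change in bond order on average at the transition state. The blind forecast that the transition state would be central holds: the transition state is central.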